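In `CCC/[C:7](C)=[S+:8]/[O-:4].FC(F)(F)C[C:5]#[CH:1]>>CCC[C@:7]1(C)[S:8][O:4][CH:1]=[C:5]1CC(F)(F)F` two bonds have to be made and none is broken outright, and the atoms at stake are C7, C5, O4 and C1. One molecule holds three of its reacting atoms in a chain: C7 is double-bonded to S8, and S8, with a formal positive charge, is joined to O4, with a formal negative charge. C7 also carries a methyl group and a propyl group. The other molecule is a terminal alkyne: C1 bears the hydrogen, and C5 bears a methylene group that ends in the trifluoromethyl group. C7-C5 forms between the carbon end of the chain and the substituted alkyne carbon, and O4-C1 forms between the oxygen end of the chain and the terminal alkyne carbon. C7-S8 drops to a single bond, and C5-C1 drops to a double bond. The product has a new ring of five atoms, in which S8 and O4 carry no formal charge and C7 is a stereocentre with four single bonds.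

For this reaction's class there is a card (the numbers of one class's reactions, counted together), made from 36 reactions that we computed ourselves; as drawn, each is a 1,3-dipolar cycloaddition of a sulfine (a thiocarbonyl oxide) to an alkyne; these reactions all pair a thiocarbonyl S-oxide with a terminal alkyne; the card takes, of each reaction, the path that bonds the substituted carbon of the alkyne to the carbon end of the dipole. Electronic energies throughout, at ωB97M-V/def2-TZVP//B3LYP-D3(BJ)/def2-SVP in the gas phase; barriers are measured from the separated molecules. With 22.4 kcal/mol as their median, eight of ten of the card's barriers fall between 17.3 kcal/mol and 25.4 kcal/mol. With each member left out in turn, the median of the others misses its barrier by 3.2 kcal/mol on the mean and comes within two kcal/mol for 31% of them. Without this reaction in the count the card's median, its estimate, is 21.8 kcal/mol. This reaction's own calculation finds a barrier of 25.3 kcal/mol. Of the card's barriers eight in ten fill a range, and this one lies at its upper edge, within 0.1 kcal/mol of that end. At 3.5 kcal/mol too low, the estimate's miss is about as large as the card's mean error of 3.2 kcal/mol. At the saddle point, for C7-C5 eight of ten of the card's reactions have 2.26 Å to 2.40 Å, the card estimates 2.31 Å, and the calculation gives 2.32 Å; for O4-C1 eight of ten of the card's reactions have 1.99 Å to 2.11 Å, the card estimates 2.05 Å, and the calculation gives 2.05 Å.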